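`O=[S:2]1CCC1.O=[N+]([O-])c1cccc([C:3](=[O:8])[O:5][OH:7])c1`

Start with the sulfur. S2 sits in a four-membered ring with a methylene carbon on each side, and it already carries one oxygen. In the peracid, C3 hangs on a benzene ring with a nitro group meta to it. C3 holds O8 as its carbonyl oxygen and is single-bonded to O5, and O5 is tied to O7, which bears H7.

The reaction as drawn is `O=[S:2]1CCC1.O=[N+]([O-])c1cccc([C:3](=[O:8])[O:5][OH:7])c1>>O=[S:2]1(=[O:7])CCC1.O=[N+]([O-])c1cccc([C:3]([OH:8])=[O:5])c1`.

The step drawn here, read from left to right, is an oxidation of a sulfoxide to a sulfone by a peracid. The barrier is computed for the neutral sulfoxide and the neutral peracid in the gas phase, so it gives no rate, and this step alone does not show how a sulfoxide compares with its sulfide.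

Reading across the arrow, S2-O7 forms and O7-O5 breaks: the outer oxygen of the peroxy chain ends up on sulfur. The hydrogen changes place as well, for O7-H7 breaks and H7-O8 forms. On the acid side, C3-O8 drops to a single bond and O5-C3 rises to a double bond.

The saddle point of this step and the minima on both sides were optimised at B3LYP-D3(BJ)/def2-SVP. Every other level here is a single point on those geometries. How high is the barrier, and how far does its number differ from level to level?

For what comes next, unless something else is named, barriers are counted from the separated molecules and given in electronic energy, in the gas phase, at B3LYP-D3(BJ)/def2-SVP. The calculation gives a barrier of 3.9 kcal/mol in electronic energy above the separated molecules at B3LYP-D3(BJ)/def2-SVP in the gas phase. Across the whole conversion it has a reaction energy that comes to -52.4 kcal/mol in electronic energy between the separate, relaxed molecules of the two sides at B3LYP-D3(BJ)/def2-SVP in the gas phase.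

What does the dispersion term contribute? With that term taken out, the same geometries yield a barrier of 7.8 kcal/mol in electronic energy above the separated molecules at B3LYP/def2-SVP//B3LYP-D3(BJ)/def2-SVP in the gas phase. At B3LYP-D3(BJ)/def2-SVP, in electronic energy, the D3(BJ) dispersion term lowers the barrier, counted from the separated molecules, by 3.9 kcal/mol. The two sides of the reaction are then separated by a reaction energy that comes to -51.5 kcal/mol in electronic energy between the separate, relaxed molecules of the two sides at B3LYP/def2-SVP//B3LYP-D3(BJ)/def2-SVP in the gas phase.

Next, the basis set alone is changed, and the step has a barrier of 4.7 kcal/mol in electronic energy above the separated molecules at B3LYP-D3(BJ)/def2-TZVP//B3LYP-D3(BJ)/def2-SVP in the gas phase. Set against B3LYP-D3(BJ)/def2-SVP, B3LYP-D3(BJ)/def2-TZVP//B3LYP-D3(BJ)/def2-SVP moves the barrier, counted from the separated molecules, by 0.8 kcal/mol: the two values count as about the same; both barriers are in electronic energy in the gas phase. On those geometries this level yields a reaction energy that comes to -68.7 kcal/mol in electronic energy between the separate, relaxed molecules of the two sides at B3LYP-D3(BJ)/def2-TZVP//B3LYP-D3(BJ)/def2-SVP in the gas phase.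

Now a different functional, with its own basis set, which gives a barrier of 17.3 kcal/mol in electronic energy above the separated molecules at M06-2X/6-31G(d)//B3LYP-D3(BJ)/def2-SVP in the gas phase. Set against B3LYP-D3(BJ)/def2-SVP, M06-2X/6-31G(d)//B3LYP-D3(BJ)/def2-SVP raises the barrier, counted from the separated molecules, by 13.4 kcal/mol; both barriers are in electronic energy in the gas phase. For the overall change this level has a reaction energy that comes to -56.4 kcal/mol in electronic energy between the separate, relaxed molecules of the two sides at M06-2X/6-31G(d)//B3LYP-D3(BJ)/def2-SVP in the gas phase.

One more functional remains, taken with one basis set and then the other. On the same geometries, the first pairing comes out with a barrier of 14.1 kcal/mol in electronic energy above the separated molecules at ωB97X-D/def2-SVP//B3LYP-D3(BJ)/def2-SVP in the gas phase. Set against B3LYP-D3(BJ)/def2-SVP, ωB97X-D/def2-SVP//B3LYP-D3(BJ)/def2-SVP raises the barrier, counted from the separated molecules, by 10.2 kcal/mol; both barriers are in electronic energy in the gas phase. Its figure for the overall change is a reaction energy that comes to -56.6 kcal/mol in electronic energy between the separate, relaxed molecules of the two sides at ωB97X-D/def2-SVP//B3LYP-D3(BJ)/def2-SVP in the gas phase.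

The second pairing comes out with a barrier of 14.9 kcal/mol in electronic energy above the separated molecules at ωB97X-D/def2-TZVP//B3LYP-D3(BJ)/def2-SVP in the gas phase. Set against B3LYP-D3(BJ)/def2-SVP, ωB97X-D/def2-TZVP//B3LYP-D3(BJ)/def2-SVP raises the barrier, counted from the separated molecules, by 11.0 kcal/mol; both barriers are in electronic energy in the gas phase. Its figure for the overall change is a reaction energy that comes to -72.0 kcal/mol in electronic energy between the separate, relaxed molecules of the two sides at ωB97X-D/def2-TZVP//B3LYP-D3(BJ)/def2-SVP in the gas phase.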